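I start with the drawing and nothing else. The reaction as drawn is `O[CH:8]=[O:1].C[C:9](C)=[C:7](C)C>>C[C:9]1(C)[C@H:8](O)[O:1][C:7]1(C)C`. One partner is `[O:1]=[CH:8]O`. Its C8 carries a hydrogen and a hydroxyl group, and it is double-bonded to O1. The other partner is `C[C:9](C)=[C:7](C)C`. Its C7 and C9 are double-bonded to each other, and each of them carries two methyl groups. Now the product side. C7, C9, C8 and O1 make a four-membered ring. C8 keeps its hydrogen and its hydroxyl group. C7 and C9 keep their methyl groups. C9-C8 is a new bond. C7-O1 is a new bond. C7-C9 drops to a single bond. C8-O1 drops to a single bond. That is all the drawing gives me, and I move on.

Next comes what one would expect from these structures alone. A synchronous closure of two bonds across four centres should be disfavoured for a simple alkene and a carbonyl. The path should therefore be strongly asynchronous. The forecaster thought the four methyl groups would make the alkene electron-rich. The forecaster judged that C8 would be the electrophilic site, and it reasoned that the hydroxyl group would dampen this only somewhat. The forecaster reasoned that C9 would attack C8 first and that the carbonyl electrons would shift onto O1. Positive charge should then gather at C7, where two methyl groups would stabilize it. Only after that should O1 swing onto C7 and close the ring. The forecaster concluded that C9-C8 would form before C7-O1. The path was expected to pass one transition state in two stages. Carbon-carbon bond formation and charge buildup should come in the first stage, and ring closure should come in the second. The forecaster reasoned that a carbonyl and an alkene of this unactivated kind would react slowly under heat. The forecaster pictured the first bond developed and the second still absent at the transition state, and it judged that point to lie centrally along the path.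

I commit to those as the claims to test, and I turn to the calculation. What follows is electronic energy at B3LYP-D3(BJ)/def2-SVP in the gas phase wherever nothing else is named, with each barrier counted from the complex of the two partners. Also, the bond orders are of Wiberg's kind, in the IAO basis.

I begin near the start of the stretch. What do the two new bonds look like there? At 3% of the stretch of the path in which the bonds change the electronic energy at B3LYP-D3(BJ)/def2-SVP in the gas phase is 23.9 kcal/mol above the complex of the two partners, with C9-C8 at 2.27 Å (bond order 0.09), C7-O1 at 2.46 Å (0.03).

Now I want the top of the climb. Where does it lie? The transition state comes at 47% of the stretch of the path in which the bonds change. I look at the two new bonds at that saddle point. At the transition state, C9-C8 is further along than C7-O1.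

How high is this saddle point? The calculation puts it at a 53.8 kcal/mol barrier in electronic energy above the complex of the two partners at B3LYP-D3(BJ)/def2-SVP in the gas phase. The second level gives a 52.2 kcal/mol barrier in electronic energy above the complex of the two partners at ωB97M-V/def2-TZVP//B3LYP-D3(BJ)/def2-SVP in the gas phase. The blind forecast of 38.0 kcal/mol for the barrier in electronic energy above the complex of the two partners at B3LYP-D3(BJ)/def2-SVP in the gas phase was 15.8 kcal/mol too low.

For the place of the saddle point, the blind forecast that the transition state would be central holds: judged by how far the bond changes have come, the transition state is central.

Do the two new bonds change together or one after the other? I take each one by its midpoint. C9-C8 reaches half of its change at 42% of the stretch of the path in which the bonds change. C7-O1 reaches half of its change at 59% of that stretch. On the sequence of the two, the blind forecast that C9-C8 would change before C7-O1 along the path has the numbers leaning in its favour: they put C9-C8 ahead, though not by enough on every measure for a firm call.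

I note the overall form of the path next. The forecast that the path would run in two stages does not hold: the path runs in one stage.

One more point remains for me to read. Where do the same two bonds stand near the close of the stretch? At 98% of the stretch of the path in which the bonds change the electronic energy at B3LYP-D3(BJ)/def2-SVP in the gas phase is 21.4 kcal/mol above the complex of the two partners, with C9-C8 at 1.55 Å (bond order 0.92), C7-O1 at 1.67 Å (0.81).

At 98% of that stretch the path is not yet at its end: the energy there lies 12.2 kcal/mol above the minimum at the product end of the path. The calculation gives a reaction energy in electronic energy between the minima at the two ends of the path at B3LYP-D3(BJ)/def2-SVP in the gas phase that comes to 9.2 kcal/mol.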